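`C/[CH:3]=[N+:4](/C)[O-:2].C[C:8]([N+](=O)[O-])=[CH2:7]`

Two bonds have to be made here: C3-C8 forms and O2-C7 forms, and nothing is broken outright. The partners are `C/[CH:3]=[N+:4](/C)[O-:2]` and `C[C:8]([N+](=O)[O-])=[CH2:7]`. In one molecule, C3 is double-bonded to N4, and N4 carries a methyl group, a positive formal charge and the negatively charged O2. In the other, the methylene end C7 is double-bonded to C8, which bears a methyl group and the nitro group. As the two new bonds close, C3-N4 drops to a single bond and C8-C7 drops to a single bond. What comes out is `C[C@@H:3]1[N:4](C)[O:2][CH2:7][C@@:8]1(C)[N+](=O)[O-]`, a saturated ring of five members in which the oxygen sits between nitrogen and the methylene carbon, with the nitro-bearing carbon next to the former C3.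

At the saddle point the reacting atoms form a ring of five atoms, and the approach is endo. That structure, like the minima on both sides of it, was optimised at B3LYP-D3(BJ)/def2-SVP in the gas phase; every other level met below is a single point on those same structures.

As someone who makes compounds and only reads calculations, I have three plain questions. How high is the climb to this saddle point? How does the number read at each of the other levels? And what does the dispersion term contribute?

A word on bookkeeping comes ahead of any energy: unless something else is named, an energy here is an electronic energy at B3LYP-D3(BJ)/def2-SVP in the gas phase, and a barrier is counted from the separated molecules.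

For the climb at the level of the optimisation, the calculation finds a 3.8 kcal/mol barrier in electronic energy above the separated molecules at B3LYP-D3(BJ)/def2-SVP in the gas phase. With the same structures kept, the next level has a 12.8 kcal/mol barrier in electronic energy above the separated molecules at B3LYP/6-31G(d)//B3LYP-D3(BJ)/def2-SVP in the gas phase. Then comes a 12.7 kcal/mol barrier in electronic energy above the separated molecules at B3LYP/def2-SVP//B3LYP-D3(BJ)/def2-SVP in the gas phase. With the dispersion term back in place, the result is a 3.8 kcal/mol barrier in electronic energy above the separated molecules at B3LYP-D3(BJ)/6-31G(d)//B3LYP-D3(BJ)/def2-SVP in the gas phase. The remaining level returns an 11.7 kcal/mol barrier in electronic energy above the separated molecules at ωB97X-D/def2-TZVP//B3LYP-D3(BJ)/def2-SVP in the gas phase.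

Now the shifts against the level of the optimisation, in the same order. Going from B3LYP-D3(BJ)/def2-SVP to B3LYP/6-31G(d)//B3LYP-D3(BJ)/def2-SVP, in electronic energy in the gas phase, raises the barrier, counted from the separated molecules, by 9.0 kcal/mol. Going from B3LYP-D3(BJ)/def2-SVP to B3LYP-D3(BJ)/6-31G(d)//B3LYP-D3(BJ)/def2-SVP, in electronic energy in the gas phase, moves the barrier, counted from the separated molecules, by 0.1 kcal/mol, which counts as about the same. Going from B3LYP-D3(BJ)/def2-SVP to ωB97X-D/def2-TZVP//B3LYP-D3(BJ)/def2-SVP, in electronic energy in the gas phase, raises the barrier, counted from the separated molecules, by 8.0 kcal/mol. As for the dispersion term on its own, at B3LYP-D3(BJ)/def2-SVP, in electronic energy, the D3(BJ) dispersion term lowers the barrier, counted from the separated molecules, by 9.0 kcal/mol.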